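Question: how does ethylene add to the hydroxy-substituted four-membered ring, where along the path does the transition state lie, and how high is the barrier?

The two reactants are `[CH2:2]=[CH2:8]` and `[H]/N=[C:4]1/NC(=O)[CH:7]1[OH:5]`. The ethylene carbons C2 and C8 carry only hydrogen. The other partner is a ring of four atoms. In it C4 bears an exocyclic imine nitrogen and is bonded to the ring nitrogen, which is bonded to a carbonyl carbon. That carbonyl carbon is bonded to C7, and C7 bears the hydroxyl group made of O5 and H5. The product is the open chain `[H]/N=[C:4](\[CH2:8][CH3:2])NC(=O)[CH:7]=[O:5]`. To get there, C2-H5 forms and C8-C4 forms, while O5-H5 breaks and C4-C7 breaks. C7-O5 rises to a double bond, giving an aldehyde group, and C8-C2 drops to a single bond, giving an ethyl group on C4. The reacting atoms form a ring of six atoms at the transition state.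

From the structures alone, the forecaster reasoned that electrons shift around one closed loop, so the whole change should run as one continuous stage. The forecaster argued that opening the small ring and making the aldehyde group would pull the step along, but that plain ethylene has no polarizing substituent, so both new bonds to it should be costly to make. It reasoned that the hydrogen would have to be delivered across a rigid framework, and it expected a demanding barrier on these two counts. The forecaster thought that moving the hydroxyl hydrogen toward carbon would be the easier distortion, so O5-H5 was expected to change before C8-C4. The transition state was expected to sit midway along the path.

Two conventions come before the numbers: the level is B3LYP-D3(BJ)/def2-SVP in the gas phase and the energies are given in electronic energy, unless something else is named; a barrier is counted from the complex of the two partners. Further, bond orders are Wiberg bond orders in the IAO basis and charges are IAO charges.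

The place to look on the reactant side of the summit is the hydroxyl hydrogen and the ring bond next to it: 26% into the stretch of the path in which the bonds change, the electronic energy at B3LYP-D3(BJ)/def2-SVP in the gas phase stands at 40.9 kcal/mol above the complex of the two partners; C2-H5 is 1.65 Å long (bond order 0.12), C8-C4 is 2.32 Å long (0.12), O5-H5 is 1.00 Å long (0.73), C4-C7 is 1.95 Å long (0.67). The next thing to find is the summit itself, and the transition state comes at 45% of the stretch of the path in which the bonds change. On its position: the blind forecast that the transition state would be central holds: judged by how far the bond changes have come, the transition state is central. For the hydrogen between its two partners, at the transition state, O5-H5 and C2-H5 are about equally far along.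

Beyond the summit the same four bonds are read again, now with an eye on the two ethylene carbons: 74% into the stretch of the path in which the bonds change, the electronic energy at B3LYP-D3(BJ)/def2-SVP in the gas phase stands at 29.5 kcal/mol above the complex of the two partners; C2-H5 is 1.08 Å long (bond order 0.85), C8-C4 is 1.92 Å long (0.81), O5-H5 is 1.62 Å long (0.08), C4-C7 is 2.29 Å long (0.08).

What of the sequence of the bond changes? The blind forecast that O5-H5 would change before C8-C4 along the path has the numbers leaning for it: the bond orders beyond the summit put O5-H5 ahead, though it does not lead by enough on every measure for a firm call. As to the form of the path, the forecast that the path would run in one stage holds: the path has a single stage.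

There remains the height. The summit of this path corresponds to a 55.7 kcal/mol barrier in electronic energy above the complex of the two partners at B3LYP-D3(BJ)/def2-SVP in the gas phase. A single-point energy on the same geometries yields a 65.7 kcal/mol barrier in electronic energy above the complex of the two partners at ωB97M-V/def2-TZVP//B3LYP-D3(BJ)/def2-SVP in the gas phase. The blind forecast of 37.0 kcal/mol for the barrier in electronic energy above the complex of the two partners at B3LYP-D3(BJ)/def2-SVP in the gas phase came out 18.7 kcal/mol too low.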